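`C1N(CCC[C@H]1C)c1nc[n:2][c:8]2c1c[n:4][n:1]2-[c:5]1[c:7](ccc[cH:6]1)[Cl:9]`

How high is the barrier when the chlorinated benzene ring turns about N1-C5? Start with the drawing: `C1N(CCC[C@H]1C)c1nc[n:2][c:8]2c1c[n:4][n:1]2-[c:5]1[c:7](ccc[cH:6]1)[Cl:9]`. The benzene ring hangs from N1 of the five-membered ring in a fused bicycle, a piperidine ring sits at the far side of that bicycle, and N1-C5 is the moving part. What happens here is the passage of two joined aromatic rings through one plane. Around N1-C5, N4 is bare, C8 belongs to a fused ring, C6 bears a hydrogen and C7 bears a chlorine. Going through the plane brings C8 past C6 and N4 past C7. OrbMol v2 (a neural network potential) gave coordinates and energies.

The forecaster saw light crowding, since neither neighbour of N1 carried a hydrogen and the piperidine lay too far away to matter. In the flat form, the forecaster reasoned, H6 on C6 pointed toward the lone pair of N2 in a mildly attractive contact, and conjugation between the ring nitrogen and the benzene ring also favoured flatness. The cost lay on the other edge, where Cl9 on C7 faced N4, and the chlorine and the nitrogen lone pair repelled each other both sterically and electrostatically. The wide exocyclic angles of the five-membered ring softened that contact, and the bond angles could open further to relieve part of it. The forecaster judged this the easier flat form, as chlorine aimed toward N2 would be far worse. The start was pictured as a twisted compromise between chlorine–nitrogen repulsion and lost conjugation, and the barrier as modest, with the hydrogen contact and regained conjugation offsetting much of the repulsion.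

Turn now to what the calculation found. Energies are gas-phase electronic energy, measured from the starting minimum. The path crosses a saddle point 6.2 kcal/mol above the start. One starting conformer underlies the barrier. The end lies at 0.0 kcal/mol against the start, which counts as level. The potential approximates ωB97M-V/def2-TZVPD. Now follow the geometry along the path. The twist of one ring against the other reads 0° in the transition structure, against about 60° in the form it leaves and about 65° in the form it reaches. At the transition state the dihedral angle C8-N1-C5-C7 comes to 180°. Next come the contacts at the edges of the rings. On the edge where C8 faces C6, the closest contact at the saddle point is N2···H6 at 2.09 Å, and at the saddle point, where N4 meets C7, N4···Cl9 is down to 2.85 Å. The bonds and angles around the axis complete the picture. At the saddle point the angle C8-N1-C5 comes to 130°; it is 127° in the form it leaves and 127° in the form it reaches. At the transition state N1-C5 stands at 1.43 Å; it is 1.42 Å in the form it leaves and 1.42 Å in the form it reaches. A second flat form, C8 beside C7, was left out. Finally, set the forecast beside these results. The forecast of 3.5 kcal/mol for the barrier turned out 2.7 kcal/mol too low, and for the twist at the start the forecast stood at 52°, about 8° too narrow.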